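The forecaster thought of symmetry on seeing the two structures of this step. With labels on the reacting atoms, the step runs `CC(=O)O[C:3](=[CH2:2])[CH2:1][CH2:9][C:6](OC(C)=O)=[CH2:7]>>CC(=O)O[C:3]([CH2:2][CH2:7][C:6](OC(C)=O)=[CH2:9])=[CH2:1]`. As drawn, from left to right, this step is a Cope rearrangement. The molecules on the two sides of this step are the same, though atoms have changed places: the step is degenerate.

What can be read from the drawing alone? C3 and C6 each carry an ester group through oxygen. Each also holds a methylene end, C2 on C3 and C7 on C6, and C1 and C9 link the two halves. C1-C9 breaks and C2-C7 forms. C2-C3 drops to a single bond and C3-C1 rises to a double bond, and on the other half C6-C7 drops to a single bond and C9-C6 rises to a double bond. At the saddle point the reacting atoms form a ring of six atoms, lying roughly as in the boat form of cyclohexane.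

What could a forecaster make of that? The forecaster reasoned that the same molecule on both sides would demand a symmetric transition state. It reasoned that the breaking and forming bonds would be equal in length. It concluded that the transition state would lie central between reactant and product. The forecaster expected C3 and C6 to carry the largest share of any radical character. Oxygen-bearing groups there should stabilise the transition state and pull the two allyl halves together. The forecaster concluded that C1-C9 and C2-C7 would both be short, shorter than in the parent diene. It reasoned from the boat barrier of that parent diene for the height. The two ester groups should bring that value down, even with the cost of freezing a flexible chain into a ring counted in.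

Each of these claims needs its own number, and the terms need fixing beforehand: unless the sentence names something else, read every energy as free energy (harmonic, 1 M) at ωB97X-D/def2-TZVP on geometries from B3LYP-D3(BJ)/def2-SVP in the gas phase and every barrier as measured from the reactant at its lowest located minimum. The two ends of the path come at a reaction energy of 0.0 kcal/mol at ωB97X-D/def2-TZVP//B3LYP-D3(BJ)/def2-SVP in the gas phase, in free energy (harmonic, 1 M), between the reactant and the product, each at its lowest located minimum. How high is the climb between them, and how much hangs on the method? The barrier in free energy (harmonic, 1 M) above the reactant at its lowest located minimum in the gas phase, always with the saddle point and the minima on both sides as optimised at B3LYP-D3(BJ)/def2-SVP, comes to 41.4 kcal/mol at B3LYP-D3(BJ)/def2-SVP, 40.6 kcal/mol at B3LYP-D3(BJ)/6-31G(d), 47.8 kcal/mol at ωB97M-V/def2-TZVP, 48.9 kcal/mol at ωB97X-D/def2-SVP and 48.2 kcal/mol at ωB97X-D/def2-TZVP. The blind forecast of 38.0 kcal/mol for the barrier in free energy (harmonic, 1 M) above the reactant at its lowest located minimum at ωB97X-D/def2-TZVP//B3LYP-D3(BJ)/def2-SVP in the gas phase came out 10.2 kcal/mol too low.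

What of a surrounding medium? At B3LYP-D3(BJ)/def2-SVP, in electronic energy, the SMD (solvation model based on density) continuum model of acetonitrile in place of the gas phase moves the barrier, counted from the reactant at its lowest located minimum, by 0.8 kcal/mol: the two values count as about the same. At B3LYP-D3(BJ)/def2-SVP, in electronic energy, the SMD (solvation model based on density) continuum model of toluene in place of the gas phase moves the barrier, counted from the reactant at its lowest located minimum, by 0.3 kcal/mol: the two values count as about the same.

Then the bonds themselves: how long are they at the saddle point? The breaking bond starts from C1-C9 measuring 1.53 Å at the reactant end of the path and comes to C1-C9 measuring 2.13 Å at the transition state. The forecast of 1.95 Å for C1-C9 came out 0.18 Å too short. For the forming bond the path offers C2-C7 measuring 1.53 Å at the product end of the path and C2-C7 measuring 2.13 Å at the transition state. The forecast of 1.95 Å for C2-C7 came out 0.18 Å too short.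

Lengths alone leave open how far the bonding has moved, and a definition is needed for that: by bond order is meant the Wiberg bond order in the IAO basis, by charge the IAO charge, at B3LYP-D3(BJ)/def2-SVP. The calculation finds a bond order of 0.46 for C2-C7 at the transition state beside a bond order of 0.45 for C1-C9. Around C3 the saddle structure has a bond order of 1.41 for C3-C1 and a bond order of 1.41 for C2-C3. Around C6 it has a bond order of 1.41 for C9-C6 and a bond order of 1.41 for C6-C7. How far along the path does that place the saddle point? C2-C7 has made 45% of its change in bond order, and C1-C9 has made 55% of its change in bond order. The two forming and breaking bonds have made 50% of their change in bond order on average, with a synchronicity of 0.90 at the transition state. The path runs in one stage. The blind forecast that the transition state would be central holds: the transition state is central.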